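Start with the groups on the reacting atoms, read straight off the drawing: `O=[N+]([O-])c1ccc([N:3]2[C:1](=O)[CH2:7][CH2:5]2)cc1>>O=[N+]([O-])c1ccc([N:3]=[C:1]=O)cc1.[CH2:7]=[CH2:5]`.

The step drawn here, read from left to right, is a [2+2] cycloreversion of a beta-lactam to an alkene and an isocyanate.

The molecule on the left, `O=[C:1]1[CH2:7][CH2:5][N:3]1c1ccc([N+](=O)[O-])cc1`, is built around a four-membered ring of one nitrogen and three carbons. Going round it, N3 is bonded to C1, C1 to C7, C7 to C5, and C5 back to N3. C1 is the carbonyl carbon of the amide, and its oxygen stands on it by a double bond, outside the ring. C7 and C5 are plain methylene groups, each with two hydrogens and no other substituent. C7 is the neighbour of the carbonyl carbon, and C5 is the neighbour of the nitrogen. N3 bears no hydrogen: its third bond goes to a benzene ring, and that ring carries a nitro group at the position opposite N3. The nitro group is drawn with a positive nitrogen and a negative oxygen, and these two formal charges cancel, so the molecule is neutral overall. The benzene ring and the nitro group hold no labelled atom, and they appear unchanged on the right-hand side.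

All four bonds of the ring change. C7-C1 and C5-N3, which are opposite edges of the ring, break. C7-C5 and N3-C1, the other two edges, each rise to a double bond. One molecule gives two. In `O=[C:1]=[N:3]c1ccc([N+](=O)[O-])cc1`, N3 keeps its benzene ring and has a new double bond to C1, and C1 now bears two double bonds, one to N3 and one to its oxygen. In `[CH2:7]=[CH2:5]`, ethene, C7 and C5 are joined by a new double bond.

Both barriers count from the reactant at its lowest located minimum, at B3LYP-D3(BJ)/def2-SVP in the gas phase, with geometries and harmonic frequencies of that level; in this class one molecule passes through the saddle point. Vibrations keep half a quantum each even at absolute zero: the zero-point energy; its change on the way to the saddle point goes into the barrier. The barrier goes from 57.8 kcal/mol in electronic energy to 54.4 kcal/mol with zero-point energy: by -3.4 kcal/mol. 43 reactions counted for the class: a median correction of -3.3 kcal/mol, four in five between -3.5 kcal/mol and -2.5 kcal/mol. Among these reactions a correction of -3.3 kcal/mol brought the electronic barrier to the one with zero-point energy, within a margin of 0.8 kcal/mol, in at least four cases in five. 57.8 kcal/mol less 3.3 kcal/mol leaves 54.5 kcal/mol; computed: 54.4 kcal/mol; the gap, 0.1 kcal/mol, lies inside the margin.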